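Look at the step as drawn, `C[C@]1([N+](=O)[O-])C[C@@:9]2(C)[N:6]=[CH:4][C@@H:7]1[N:3]=[N:2]2>>C[C@]1([N+](=O)[O-])C[C:9](C)=[N:6][CH:4]=[CH:7]1.[N:3]#[N:2]`, and start with what sits on the reacting atoms. C9 carries a methyl group and is bonded to a ring methylene, N6 and N2. C7 carries a single hydrogen and is bonded to C4, N3 and the ring carbon that bears both a methyl group and a nitro group. What links C9 and C7? Three bridges do: the two nitrogens N2 and N3, joined by a double bond; the imine unit of N6 and C4; and the ring methylene together with the carbon that bears the nitro group.

The step drawn here, read from left to right, is a retro-Diels-Alder loss of dinitrogen from the bicyclic adduct of an azine and an alkene.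

Which bonds change? C9-N2 breaks and N3-C7 breaks. N2-N3 rises to a triple bond, and dinitrogen leaves. C9-N6 rises to a double bond, C7-C4 rises to a double bond, and C4-N6 drops to a single bond. What remains is a six-membered ring.

What would you expect from these structures? The forecaster reasoned that two weak carbon-nitrogen single bonds would be traded for a nitrogen triple bond and two new double bonds. It expected a conjugated ring in the product to help as well. The step should therefore run strongly downhill. The forecaster reasoned that the barrier would depend on how early the saddle point comes and how well the two breaking bonds stretch in concert. It thought the methyl group on C9 would help the developing imine carbon. The forecaster judged that a step of this kind would need a thermal push and no harsh one.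

How high is the barrier, then? Before any number, you need the convention: unless something else is named, an energy here is an electronic energy at ωB97M-V/def2-TZVP on geometries from B3LYP-D3(BJ)/def2-SVP in the gas phase, and a barrier is counted from the reactant at its lowest located minimum. The calculation arrives at a 10.8 kcal/mol barrier in electronic energy above the reactant at its lowest located minimum at ωB97M-V/def2-TZVP//B3LYP-D3(BJ)/def2-SVP in the gas phase.

The blind forecast of 26.0 kcal/mol for the barrier in electronic energy above the reactant at its lowest located minimum at ωB97M-V/def2-TZVP//B3LYP-D3(BJ)/def2-SVP in the gas phase came out 15.2 kcal/mol too high.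

Where else could you start the count? The path has a reactant end of its own, and the minimum found there is a second starting point. Here you meet a 10.7 kcal/mol barrier in electronic energy above the minimum at the reactant end of the path at ωB97M-V/def2-TZVP//B3LYP-D3(BJ)/def2-SVP in the gas phase.

Now keep the geometries and change the method. What happens to the number? The barrier in electronic energy above the reactant at its lowest located minimum in the gas phase, always with the saddle point and the minima on both sides as optimised at B3LYP-D3(BJ)/def2-SVP, comes to 7.0 kcal/mol at B3LYP-D3(BJ)/def2-SVP, 5.7 kcal/mol at B3LYP-D3(BJ)/def2-TZVP, 9.6 kcal/mol at PBE0-D3(BJ)/def2-TZVP, 10.8 kcal/mol at ωB97X-D/6-311+G(d,p) and 10.8 kcal/mol at ωB97M-V/def2-TZVP.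

Take the changes one at a time. In electronic energy in the gas phase, the change from B3LYP-D3(BJ)/def2-SVP to B3LYP-D3(BJ)/def2-TZVP//B3LYP-D3(BJ)/def2-SVP lowers the barrier, counted from the reactant at its lowest located minimum, by 1.4 kcal/mol. Next, in electronic energy in the gas phase, the change from B3LYP-D3(BJ)/def2-SVP to PBE0-D3(BJ)/def2-TZVP//B3LYP-D3(BJ)/def2-SVP raises the barrier, counted from the reactant at its lowest located minimum, by 2.6 kcal/mol. And in electronic energy in the gas phase, the change from B3LYP-D3(BJ)/def2-SVP to ωB97X-D/6-311+G(d,p)//B3LYP-D3(BJ)/def2-SVP raises the barrier, counted from the reactant at its lowest located minimum, by 3.7 kcal/mol.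

Where does the step lead? The calculation ends on a reaction energy in electronic energy between the separate, relaxed molecules of the two sides at ωB97M-V/def2-TZVP//B3LYP-D3(BJ)/def2-SVP in the gas phase that comes to -36.7 kcal/mol.

The blind forecast of -42.0 kcal/mol for the reaction energy in electronic energy between the separate, relaxed molecules of the two sides at ωB97M-V/def2-TZVP//B3LYP-D3(BJ)/def2-SVP in the gas phase came out 5.3 kcal/mol too low.

For the path itself you have a reaction energy in electronic energy between the minima at the two ends of the path at ωB97M-V/def2-TZVP//B3LYP-D3(BJ)/def2-SVP in the gas phase that comes to -38.4 kcal/mol. Beside it stands a reaction energy in electronic energy between the minima at the two ends of the path at B3LYP-D3(BJ)/def2-SVP in the gas phase that comes to -36.7 kcal/mol.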